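In `C[N:2]([C:9](=O)O)[C:7](=O)[NH2:4]>>C[N:2]=[C:7]=O.O=[C:9](O)[NH2:4]`, what does it take to form C9-N4 and to break N2-C9 and C7-N4, and what barrier does each calculation give for this step?

A carbon-nitrogen bond forms, two carbon-nitrogen bonds break and a carbon-nitrogen single bond becomes a double bond: this step and the other members of its class, steps that start from one molecule, taken from a public data set and computed anew, share this pattern of bonds. The sorting looks at the changing bonds and at which of them share an atom, at nothing beyond in the molecule; the members hold up to 10 non-hydrogen atoms.

Start with the reactant, `C[N:2]([C:7]([NH2:4])=O)[C:9](=O)O`, a urea with a carboxyl group on one of its nitrogens. That nitrogen, N2, carries three groups: a methyl group, the carbonyl carbon C7 and the carboxyl carbon C9. C7 bears a carbonyl oxygen and the amino nitrogen N4, which has two hydrogens. C9 bears a carbonyl oxygen and a hydroxyl group. The chain N4, C7, N2, C9 runs through all the reacting atoms, and at the saddle point these atoms form a ring of four atoms. In the step, N4 leaves C7 and binds to C9, and C9 parts from N2. Two molecules result. What is new in `C[N:2]=[C:7]=O`, methyl isocyanate, is the double bond N2-C7, and C7 now bears N2 and its oxygen. What is new in `[NH2:4][C:9](=O)O`, carbamic acid, is the bond C9-N4, which gives C9 the amino nitrogen in place of N2.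

The geometries come from B3LYP-D3(BJ)/def2-SVP; the barriers, electronic energies in the gas phase, count from the minimum at the reactant end of the path. At M06-2X/def2-TZVP this step's barrier is 59.0 kcal/mol, at ωB97M-V/def2-TZVP 57.8 kcal/mol: a move by -1.2 kcal/mol. The 162 steps of its class computed alike show -1.2 kcal/mol in the median for that change, eight of ten between -1.9 kcal/mol and -0.5 kcal/mol: this step lies inside that span. A next step of this class computed alike: its barrier at M06-2X/def2-TZVP plus the class's median, give or take 0.7 kcal/mol, is what to expect at ωB97M-V/def2-TZVP: it held in eight of ten or more of these steps. Taken as it is, this step's barrier at M06-2X/def2-TZVP misses the one at ωB97M-V/def2-TZVP by 1.2 kcal/mol; the class's median added gives a sum of 57.8 kcal/mol, 0.0 kcal/mol away: within the allowance. The 162 steps counted include this step.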